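`CS(=O)(=O)[N:8]=[N+:4]=[N-:3].CC[C:7]#[CH:9]`

The methanesulfonyl group sits on N8 of the azide, N3 is the bare terminal nitrogen of that chain, the ethyl group sits on C7 of the alkyne, and C9 carries a hydrogen: `CS(=O)(=O)[N:8]=[N+:4]=[N-:3].CC[C:7]#[CH:9]>>CC[c:7]1[n:3][n:4][n:8](S(C)(=O)=O)[cH:9]1`. The step drawn here, read from left to right, is a 1,3-dipolar cycloaddition of an azide to an alkyne. Two bonds form, N8-C9 and N3-C7. The ring of the product has five atoms.

Before any calculation, a chemist looking at these partners would start with the sulfonyl group. The forecaster reasoned that this group would lower the azide's empty orbital and make the azide a better acceptor. It judged the alkyne to be a plain partner, but mistook the interaction for one of the normal type; with the azide as the acceptor, the electron demand is inverse. The forecaster expected the sulfonyl group to bring the barrier down from that of unactivated partners. The forecaster reasoned that two pi bonds would turn into two sigma bonds and that the new ring would add stabilisation of its own. It expected some cost from the lost stabilisation of the azide and from the sulfonyl group on the ring nitrogen. It still expected a strongly exothermic step.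

So how high is the climb? Unless something else is named, barriers are counted from the separated molecules and given in electronic energy, in the gas phase, at ωB97M-V/def2-TZVP//B3LYP-D3(BJ)/def2-SVP. The calculation finds a 19.8 kcal/mol barrier in electronic energy above the separated molecules at ωB97M-V/def2-TZVP//B3LYP-D3(BJ)/def2-SVP in the gas phase. The blind forecast of 19.0 kcal/mol for the barrier in electronic energy above the separated molecules at ωB97M-V/def2-TZVP//B3LYP-D3(BJ)/def2-SVP in the gas phase turned out 0.8 kcal/mol too low, which counts as a hit.

That is one way of quoting the same saddle point, and a practical chemist will want the others. Zero-point energy comes first, and with it we have a 20.5 kcal/mol barrier in electronic energy with zero-point energy above the separated molecules at ωB97M-V/def2-TZVP//B3LYP-D3(BJ)/def2-SVP in the gas phase. Enthalpy is next, with a 20.1 kcal/mol barrier in enthalpy above the separated molecules at ωB97M-V/def2-TZVP//B3LYP-D3(BJ)/def2-SVP in the gas phase. For free energy, the calculation has a 32.5 kcal/mol barrier in free energy (harmonic, 1 atm) above the separated molecules at ωB97M-V/def2-TZVP//B3LYP-D3(BJ)/def2-SVP in the gas phase. The treatment of low modes after Grimme places the entropy of each vibration between that of a harmonic oscillator and that of a free rotor, the softer the vibration the closer to the rotor, while zero-point energy and enthalpy stay harmonic. That treatment yields a 33.3 kcal/mol barrier in free energy (low modes after Grimme, 1 atm) above the separated molecules at ωB97M-V/def2-TZVP//B3LYP-D3(BJ)/def2-SVP in the gas phase. The standard state is the remaining choice, and it brings a 30.6 kcal/mol barrier in free energy (harmonic, 1 M) above the separated molecules at ωB97M-V/def2-TZVP//B3LYP-D3(BJ)/def2-SVP in the gas phase. With the low modes handled the Grimme way, the figure is a 31.4 kcal/mol barrier in free energy (low modes after Grimme, 1 M) above the separated molecules at ωB97M-V/def2-TZVP//B3LYP-D3(BJ)/def2-SVP in the gas phase.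

Now keep the structures fixed and change the method. On the geometries optimised at B3LYP-D3(BJ)/def2-SVP, the saddle point's and those of the minima on both sides, the barrier in electronic energy above the separated molecules in the gas phase comes to 13.9 kcal/mol at B3LYP-D3(BJ)/def2-SVP, 18.0 kcal/mol at B3LYP/6-31G(d), 18.2 kcal/mol at ωB97X-D/def2-SVP, 22.0 kcal/mol at ωB97X-D/def2-TZVP and 19.8 kcal/mol at ωB97M-V/def2-TZVP. Each method can also be set against the one that produced the geometries. In electronic energy in the gas phase, the change from B3LYP-D3(BJ)/def2-SVP to B3LYP/6-31G(d)//B3LYP-D3(BJ)/def2-SVP raises the barrier, counted from the separated molecules, by 4.1 kcal/mol. Next, in electronic energy in the gas phase, the change from B3LYP-D3(BJ)/def2-SVP to ωB97X-D/def2-SVP//B3LYP-D3(BJ)/def2-SVP raises the barrier, counted from the separated molecules, by 4.3 kcal/mol. Finally, in electronic energy in the gas phase, the change from B3LYP-D3(BJ)/def2-SVP to ωB97X-D/def2-TZVP//B3LYP-D3(BJ)/def2-SVP raises the barrier, counted from the separated molecules, by 8.1 kcal/mol.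

Solvent is the remaining question for anyone choosing a reaction medium. The barrier, counted from the separated molecules, rises by 1.6 kcal/mol on the way from the gas phase into a conductor-like polarizable continuum model of toluene, at B3LYP-D3(BJ)/def2-SVP, in electronic energy. Alongside that, the barrier, counted from the separated molecules, moves by 0.4 kcal/mol on the way from the gas phase into the SMD (solvation model based on density) continuum model of toluene, at B3LYP-D3(BJ)/def2-SVP, in electronic energy: the two values count as about the same. Turning to the second solvent, the barrier, counted from the separated molecules, rises by 2.8 kcal/mol on the way from the gas phase into a conductor-like polarizable continuum model of acetonitrile, at B3LYP-D3(BJ)/def2-SVP, in electronic energy. Its other model tells us that the barrier, counted from the separated molecules, rises by 1.7 kcal/mol on the way from the gas phase into the SMD (solvation model based on density) continuum model of acetonitrile, at B3LYP-D3(BJ)/def2-SVP, in electronic energy.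

That leaves where the step leads, the ring product `CCc1cn(S(C)(=O)=O)nn1`. The path ends with a reaction energy of -62.1 kcal/mol in electronic energy between the minima at the two ends of the path at ωB97M-V/def2-TZVP//B3LYP-D3(BJ)/def2-SVP in the gas phase. Beside it stands a reaction energy of -61.0 kcal/mol in electronic energy between the minima at the two ends of the path at B3LYP-D3(BJ)/def2-SVP in the gas phase. The calculation also has a reaction energy of -66.2 kcal/mol in electronic energy between the separate, relaxed molecules of the two sides at ωB97M-V/def2-TZVP//B3LYP-D3(BJ)/def2-SVP in the gas phase. The blind forecast of -60.0 kcal/mol for the reaction energy in electronic energy between the separate, relaxed molecules of the two sides at ωB97M-V/def2-TZVP//B3LYP-D3(BJ)/def2-SVP in the gas phase turned out 6.2 kcal/mol too high.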